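A methyl group, a trimethylsilyl group and a carbonyl carbon all sit on the nitrogen of the molecule on the left: `C[N:3]([C:4](OCC#N)=[O:6])[Si:1](C)(C)C>>C/[N:3]=[C:4](\OCC#N)[O:6][Si:1](C)(C)C`. As drawn, from left to right, this step is a 1,3-shift of a silyl group from nitrogen to oxygen. The nitrogen is N3 and the carbonyl carbon is C4, whose carbonyl oxygen is O6. Besides O6, C4 bears a second oxygen, and that oxygen carries a methylene group ending in the cyano group. The left-hand molecule is a carbamate, a cyanomethyl ester with no hydrogen on its nitrogen. Si1 bears three methyl groups. The right-hand molecule has no carbonyl group: it is an imidocarbonate, in which C4 bears three heteroatoms, N3 through a double bond and two oxygens through single bonds. N3 there has two neighbours, the methyl carbon and C4. O6 has two neighbours as well, C4 and Si1. On the product side Si1-O6 forms, and Si1-N3 breaks. N3-C4 rises to a double bond, and C4-O6 drops to a single bond. Electronic energies in the gas phase are used throughout; one set of geometries, optimised at B3LYP-D3(BJ)/def2-SVP, serves both levels; reaction energies are differences between the reactant and the product, each at its lowest located minimum. From B3LYP-D3(BJ)/def2-SVP to ωB97M-V/def2-TZVP this step's reaction energy goes from 10.8 kcal/mol to 9.2 kcal/mol, a shift of -1.6 kcal/mol. Within the class, over 198 counted steps, the shift has its median at -1.7 kcal/mol; -2.9 kcal/mol to -1.3 kcal/mol holds eight of ten; among those counted, this step lies inside that span. For a further step in this class, take 1.7 kcal/mol off the value at B3LYP-D3(BJ)/def2-SVP, and the result estimates that step's reaction energy at ωB97M-V/def2-TZVP, allowing 1.2 kcal/mol, as far as that span reaches from the median; such a margin covers the move from one level to the other and says nothing of the error left at the second. Applied to this step, the rule turns 10.8 kcal/mol into 9.1 kcal/mol (less 1.7 kcal/mol), against 9.2 kcal/mol at ωB97M-V/def2-TZVP, a gap of 0.1 kcal/mol, inside the margin.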